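The bonds to be made in `COC(=O)N[c:5]1nc[cH:8][n:7][n:4]1.CC(C)(F)[C:2]#[CH:6]>>COC(=O)N[c:5]1nc[cH:8][cH:6][c:2]1C(C)(C)F.[N:7]#[N:4]` are C5-C2 and C8-C6, and the bonds to be broken are C5-N4 and N7-C8.

As drawn, from left to right, this step is a Diels-Alder reaction of a triazine or pyridazine with an alkyne in which dinitrogen leaves in the same kinetic step. From the saddle point the path followed at this level leads down to the aromatic ring and dinitrogen and passes the bicyclic adduct's geometry without stopping at a minimum.

What are the two molecules? `COC(=O)N[c:5]1nc[cH:8][n:7][n:4]1` is a six-membered triazine ring with three ring nitrogens, two of which, N4 and N7, are bonded to each other. `[CH:6]#[C:2]C(C)(C)F` is a terminal alkyne, with its triple bond between C2 and C6.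

What sits at the reacting atoms? In the triazine, C5 lies between N4 and the third ring nitrogen and carries an exocyclic nitrogen bearing one hydrogen and a methoxycarbonyl group. C8 is bonded to N7 and bears one hydrogen. On the alkyne, C6 bears one hydrogen, and C2 bears a carbon that holds a fluorine and two methyl groups.

Which end of the alkyne meets which ring carbon? The substituted end, C2, meets C5, and the hydrogen-bearing end, C6, meets C8.

What is new in the products? `COC(=O)N[c:5]1nc[cH:8][cH:6][c:2]1C(C)(C)F` is a pyridine with one ring nitrogen, in which the former alkyne carbons C2 and C6 are neighbouring ring atoms. N4 and N7 leave as `[N:7]#[N:4]`, with N4-N7 as its triple bond.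

On geometries from B3LYP-D3(BJ)/def2-SVP throughout: electronic energies in the gas phase, with barriers from the separated molecules. From B3LYP-D3(BJ)/def2-SVP to ωB97M-V/def2-TZVP this step's barrier goes from 18.4 kcal/mol to 24.4 kcal/mol: by +6.0 kcal/mol. In its class the 296 steps computed alike have a median move of +4.1 kcal/mol; eight of ten are found in the span from +3.0 kcal/mol to +6.4 kcal/mol: this step lies inside that span. For a next step computed alike expect the barrier at ωB97M-V/def2-TZVP within 2.3 kcal/mol of its barrier at B3LYP-D3(BJ)/def2-SVP plus the class's median: in the class itself that held for eight of ten or more of the steps. By themselves this step's two barriers differ by 6.0 kcal/mol; the median puts the sum at 22.5 kcal/mol, a distance of 1.9 kcal/mol: within the allowance. This step does not belong to the 296 steps counted.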